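Which bonds change, and between which atoms, in the step `COC(=O)O[C@@H:1](C)[C:9](=O)[CH:4]=[N+:5]=[N-:7]>>COC(=O)O[C@@H:1](C)[CH:4]=[C:9]=O.[N:5]#[N:7]`, and what barrier does it carry?

The groups around the reacting atoms can be read off the left side. C1 bears a hydrogen, a methyl group and the oxygen of a methyl carbonate group, and it is a stereocentre. Its remaining bond runs to C9, the carbonyl carbon of a ketone. On its other side C9 is joined to C4, which bears one hydrogen and the diazo group, with the formal positive charge on N5 and the formal negative charge on the terminal N7. The reactant is a diazo ketone with the carbonate oxygen on the carbon next to its carbonyl group. As drawn, from left to right, this step is a Wolff rearrangement.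

Three carbon atoms take part: C1, C9 and C4. C1-C9 breaks and C1-C4 forms, so C1, with its hydrogen, methyl group and carbonate oxygen, changes its carbon partner from C9 to C4. C4-N5 breaks in the same step, and N5 and N7 leave as dinitrogen. N5-N7, drawn as a double bond on the left, is a triple bond on the right, and the formal charges are gone. The bonds from C1 to its three substituents are the same on both sides. C9-C4, a single bond on the left, rises to a double bond. The organic product is a ketene: C4 now bears C1 and its hydrogen, and C9 bears C4 and the former ketone oxygen.

Geometries from B3LYP-D3(BJ)/def2-SVP; on them electronic energies in the gas phase, barriers from the reactant at its lowest located minimum. The barrier of this step: 40.2 kcal/mol at M06-2X/def2-TZVP; 36.2 kcal/mol at ωB97M-V/def2-TZVP; the move, -4.0 kcal/mol. Its class, 97 steps computed alike, has a median of -4.0 kcal/mol for that change, with eight of ten from -4.3 kcal/mol to -3.7 kcal/mol: this step lies inside that span. A next step of this class computed alike: its barrier at M06-2X/def2-TZVP plus the class's median, give or take 0.3 kcal/mol, is what to expect at ωB97M-V/def2-TZVP: it held in eight of ten or more of these steps. For this step the sum is 36.2 kcal/mol and the barrier at ωB97M-V/def2-TZVP 36.2 kcal/mol: 0.0 kcal/mol apart, within the allowance.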